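Let us begin with what the forecaster could see, and what it could not. It had the structures, the bonds that change, the level, the medium and the question; it had no number of the calculation. So we write the step on the board as it was drawn: `CC/[CH:1]=[N+:3](/C)[CH2-:8].C[C:6](CO)=[CH2:4]>>CC[C@H:1]1[N:3](C)[CH2:8][CH2:4][C@:6]1(C)CO`. As drawn, from left to right, this step is a 1,3-dipolar cycloaddition of an azomethine ylide to an alkene. Partner A is `[CH2-:8]/[N+:3](C)=[CH:1]\CC`, which bears C1, N3 and C8, and partner B is `[CH2:4]=[C:6](C)CO`, which bears C4 and C6.

Let us read the drawing slowly. N3 carries a methyl group and stands between C1 and C8. C1 bears the ethyl group, and C8 is a bare methylene end. On the other molecule, C6 bears a methyl and a hydroxymethyl group, while C4 is a plain methylene. Two bonds form, C1-C6 and C8-C4. C1-N3, drawn double, drops to a single bond, and C6-C4 drops to a single bond as well. The product is a ring of five atoms: C1, N3, C8, C4 and C6.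

What could someone with only this drawing say? The forecaster reasoned that an ylide with no electron-withdrawing group on either end would be a very reactive dipole. It reasoned that the high-lying filled orbital of that ylide would meet the empty orbital of the alkene. The forecaster inferred its barrier from that pairing. The forecaster expected the two new bonds to differ in length at the saddle point. It reasoned that C8-C4 should be the shorter one because it joins two plain methylene ends. It reasoned that C1-C6 should be the longer one because the ethyl, methyl and hydroxymethyl groups would push those centres apart. The forecaster concluded that a reactive dipole and a strongly exothermic reaction should place the transition state early.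

Now we turn to the calculation, and we fix our terms on the board: energies are given in electronic energy at ωB97M-V/def2-TZVP//B3LYP-D3(BJ)/def2-SVP in the gas phase and a barrier is counted from the complex of the two partners, unless something else is named. Across the whole step the calculation has a -62.2 kcal/mol reaction energy between the minima at the two ends of the path, in electronic energy at ωB97M-V/def2-TZVP//B3LYP-D3(BJ)/def2-SVP in the gas phase. And how high is the pass? On the geometries optimised at B3LYP-D3(BJ)/def2-SVP, the saddle point's and those of the minima on both sides, the barrier in electronic energy above the complex of the two partners in the gas phase comes to 10.3 kcal/mol at B3LYP-D3(BJ)/def2-SVP, 8.9 kcal/mol at M06-2X/6-311+G(d,p), 11.3 kcal/mol at ωB97X-D/6-311+G(d,p), 11.2 kcal/mol at ωB97X-D/def2-SVP and 10.4 kcal/mol at ωB97M-V/def2-TZVP. The blind forecast of 12.0 kcal/mol for the barrier in electronic energy above the complex of the two partners at ωB97M-V/def2-TZVP//B3LYP-D3(BJ)/def2-SVP in the gas phase turned out 1.6 kcal/mol too high, which counts as a hit.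

What does the saddle point look like? It is the exo one, and its reacting atoms form a ring of five atoms. The optimised structure has C1-C6 at 2.48 Å at the transition state. The forecast of 2.45 Å for C1-C6 turned out 0.03 Å too short, which counts as a hit. Between the two methylene ends we find C8-C4 at 2.42 Å. The forecast of 2.15 Å for C8-C4 turned out 0.27 Å too short. C8-C4 at the transition state, 2.42 Å, is shorter than C1-C6, 2.48 Å. For comparison, the finished ring has C1-C6 at 1.56 Å at the product end of the path and C8-C4 at 1.53 Å.

What does it cost to bring each molecule into this shape? The electronic distortion energy of partner A at B3LYP-D3(BJ)/def2-SVP in the gas phase, 8.8 kcal/mol, is smaller than that of partner B, 10.7 kcal/mol. Set against those costs stands an electronic interaction energy of -20.4 kcal/mol between the two distorted partners at the transition state at B3LYP-D3(BJ)/def2-SVP in the gas phase.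

Next we ask how far the electrons have moved, and one more definition goes on the board: by bond order is meant the Wiberg bond order in the IAO basis, by charge the IAO charge, at B3LYP-D3(BJ)/def2-SVP. At the start of the path the ends of the dipole carry a charge of -0.24 e on C1 at the reactant end of the path and a charge of -0.34 e on C8. At the saddle point we read a charge of -0.13 e on C1 at the transition state and a charge of -0.29 e on C8. Inside the two partners the saddle point has a C1-N3 bond order of 1.31 and a C8-N3 bond order of 1.31, with a C6-C4 bond order of 1.59. Now the new bonds: the bond order of C1-C6 at the transition state, 0.25, and that of C8-C4, 0.30, are about the same. The path runs in one stage. C1-C6 stands at 26% of its change in bond order at the transition state, and C8-C4 stands at 29% of its change in bond order. C8-C4 and C1-C6 are about equally far along at the transition state. On average the two forming bonds stand at 28% of their change in bond order at the transition state. The blind forecast that the transition state would be early holds: the saddle point is early.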